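Which end of the triple bond in `c1cncc(C[C:3]#[CH:7])c1` takes the oxygen of `[CH2:9]=[S+:1][O-:5]`? Start with what the drawings show. The small molecule is a chain of three atoms, C9, S1 and O5, with a formal positive charge on S1 and a formal negative charge on O5. Its two ends are C9 and O5. In the other molecule, C3 and C7 share the triple bond. C3 carries the methylene group that leads to the pyridine ring, and C7 carries a hydrogen.

If both ends of the chain add across the triple bond, a ring of five atoms closes. Two bonds form on each path, and the fork lies in which atom goes where. One way is drawn as `[CH2:9]=[S+:1][O-:5].c1cncc(C[C:3]#[CH:7])c1>>c1cncc(C[C:3]2=[CH:7][O:5][S:1][CH2:9]2)c1`. In it, C9-C3 forms and O5-C7 forms, and the substituted carbon ends up bonded to carbon. The rival way is drawn as `[CH2:9]=[S+:1][O-:5].c1cncc(C[C:3]#[CH:7])c1>>c1cncc(C[C:3]2=[CH:7][CH2:9][S:1][O:5]2)c1`. There, C9-C7 forms and O5-C3 forms, and the substituted carbon ends up bonded to oxygen. On both paths C9-S1 drops to a single bond, and C3 and C7 stay joined by a double bond in the ring.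

The drawings end there, and they leave several matters open. What do the two transition states look like? How far has each new bond come when the top of the path is reached? How high is each barrier? A sceptic wants each of these answered by a number.

Take the substituted carbon at carbon path. Its optimised saddle point has C9-C3 at 2.17 Å and O5-C7 at 2.20 Å at the transition state of the substituted carbon at carbon path, with the reacting atoms in a ring of five. A distance is one measure of a forming bond, and bond order is another. Here, by bond order is meant the Wiberg bond order in the IAO basis, at B3LYP-D3(BJ)/def2-SVP. How far have the two new bonds come on this path? In the calculation, C9-C3 stands at 36% of its change in bond order at the transition state of the substituted carbon at carbon path, and O5-C7 stands at 27% of its change in bond order.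

Now the same questions for the substituted carbon at oxygen path, where C9 meets C7 and O5 meets C3. Its saddle point, also a ring of five reacting atoms, has C9-C7 at 2.13 Å and O5-C3 at 2.34 Å at the transition state of the substituted carbon at oxygen path. For the progress of these bonds, C9-C7 stands at 37% of its change in bond order, and O5-C3 stands at 22% of its change in bond order.

Geometry alone gives no height, and the question of the fork needs one. What are the two barriers? What follows is electronic energy at ωB97M-V/def2-TZVP on geometries from B3LYP-D3(BJ)/def2-SVP in the gas phase, with each barrier counted from the separated molecules, wherever nothing else is named. On that footing, going from the substituted carbon at oxygen path to the substituted carbon at carbon path raises the barrier in electronic energy above the separated molecules at ωB97M-V/def2-TZVP//B3LYP-D3(BJ)/def2-SVP in the gas phase by 2.3 kcal/mol, from 20.3 kcal/mol to 22.6 kcal/mol. With both barriers in hand, the substituted carbon at oxygen path is favoured over the substituted carbon at carbon path, of the paths computed.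

What else tells the two saddle points apart? Do the two new bonds of the oxygen-bound path keep pace with each other? C9-C7 is further along than O5-C3 at the transition state of the substituted carbon at oxygen path. And where do the saddle points stand along their paths? The transition state is early in both paths.

Then there are the products, the ring `C1=C(Cc2cccnc2)OSC1` and the ring `C1=C(Cc2cccnc2)CSO1`. How do their energies compare? The reaction energy in electronic energy between the separate, relaxed molecules of the two sides at ωB97M-V/def2-TZVP//B3LYP-D3(BJ)/def2-SVP in the gas phase on the substituted carbon at oxygen path, -54.3 kcal/mol, is lower than that on the substituted carbon at carbon path, -52.4 kcal/mol.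

One check remains for a careful reader: what do the two barriers look like at the level used for the geometries? The barrier in electronic energy above the separated molecules at B3LYP-D3(BJ)/def2-SVP in the gas phase on the substituted carbon at carbon path, 12.0 kcal/mol, is higher than that on the substituted carbon at oxygen path, 10.4 kcal/mol.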